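The structures come first: `C[C@:3]1(CO)[CH-:5][C@H:7]1[C:4](N)=[NH2+]>>C/[C:3](CO)=[CH:5]\[CH:7]=[C:4](N)N`. The forecaster thought first of the ring opening of a cyclopropyl anion.

Here is what the drawing offers. The three-membered ring is made of C3, C5 and C7. C5 carries the negative charge. C3 carries a methyl group and a hydroxymethyl group. C7 carries C4, a carbon with two nitrogens, and one of those nitrogens bears the positive charge. On the right-hand side the ring is gone: C3-C7 breaks, C3-C5 rises to a double bond, C4-C7 rises to a double bond, the double bond from C4 to nitrogen drops to a single bond, and the open chain carries no formal charge.

The forecaster reasoned that the lone pair on C5 and the two electrons of the breaking bond would join into an allyl-type system over C3, C5 and C7. It pictured C7 feeding into the empty orbital on C4, and it reasoned that the negative and positive charges would cancel to leave a neutral conjugated product. The forecaster argued that a starting point carrying both charges would be high in energy, and that its collapse would be strongly downhill. The forecaster judged that the two groups on C3 would help by stabilising the new double bond. It expected the only real cost to be the first stretching of a ring bond. It concluded that the barrier should be small and that the transition state should be early. C3-C7 was expected to stretch only a short way beyond its ring value by that point.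

Start with the ring bond that has to go. The optimised structures have C3-C7 at 1.58 Å at the reactant end of the path and C3-C7 at 1.81 Å at the transition state. The forecast of 1.92 Å for C3-C7 is 0.11 Å longer than the calculated value and counts as a hit.

Now for the energies. Unless something else is named, an energy here is an electronic energy at ωB97M-V/def2-TZVP on geometries from B3LYP-D3(BJ)/def2-SVP in the gas phase, and a barrier is counted from the minimum at the reactant end of the path. Over the whole step the calculation arrives at a reaction energy in electronic energy between the minima at the two ends of the path at ωB97M-V/def2-TZVP//B3LYP-D3(BJ)/def2-SVP in the gas phase that comes to -59.7 kcal/mol. The climb on the way comes out as a 6.0 kcal/mol barrier in electronic energy above the minimum at the reactant end of the path at ωB97M-V/def2-TZVP//B3LYP-D3(BJ)/def2-SVP in the gas phase. The blind forecast of 7.0 kcal/mol for the barrier in electronic energy above the minimum at the reactant end of the path at ωB97M-V/def2-TZVP//B3LYP-D3(BJ)/def2-SVP in the gas phase lies 1.0 kcal/mol over the calculated value and counts as a hit.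

That leaves the question of how the electrons and the bonds have moved at the top of the climb. By bond order is meant the Wiberg bond order in the IAO basis, by charge the IAO charge, at B3LYP-D3(BJ)/def2-SVP. Along the path the bonds change in one stage. For the charges, the ring carbon bearing the methyl group has C3 with a charge of 0.06 e at the reactant end of the path and C3 with a charge of 0.12 e at the transition state. Its partner across the breaking bond has C7 with a charge of -0.18 e at the reactant end of the path and C7 with a charge of -0.18 e at the transition state. Among the bonds, the calculation shows a C3-C7 bond order of 0.51, a C3-C5 bond order of 1.28 and a C4-C7 bond order of 1.39. C3-C7 stands at 34% of its change in bond order. The blind forecast that the transition state would be early holds: the transition state is early.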